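`FC(F)(F)c1cccc(C[S:4][O:5][CH2:2][C:9]#[CH:6])c1`

Take the bonds C6-S4 and C2-O5 and find their atoms in the reaction as drawn: `FC(F)(F)c1cccc(C[S:4][O:5][CH2:2][C:9]#[CH:6])c1>>FC(F)(F)c1cccc(C[S@@:4]([CH:6]=[C:9]=[CH2:2])=[O:5])c1`. As drawn, from left to right, this step is a [2,3]-sigmatropic rearrangement of a propargylic sulfenate to an allenyl sulfoxide. What do you have to make, and what do you have to break? On the product side you have a new bond, C6-S4, and C2-O5 is gone. Now, what does each molecule look like? On the left you have a divalent sulfur, S4, with two neighbours: a benzylic methylene group and O5. O5 carries the three-carbon propargyl chain: C2 is a methylene carbon joined to C9, and C9 is tied by a triple bond to C6, which bears one hydrogen. The methylene group on S4 is joined to a benzene ring, and that ring has a trifluoromethyl group in the meta position. And on the right, what does S4 carry? It has three partners: the benzylic methylene group, O5 as a doubly bonded oxygen, and C6. The chain is now an allene, with C9 at its centre, double bonds to C6 and C2, and C2 as a methylene end. What about the other bonds of the chain and the sulfur? O5-S4 rises to a double bond, and C9-C2 rises to a double bond. C6-C9 is a triple bond on the left and a double bond on the right. The product is drawn with a defined configuration at S4. The five atoms S4, O5, C2, C9 and C6 make up the ring of the transition state. The geometries come from B3LYP-D3(BJ)/def2-SVP and stay the same at both levels; reaction energies are differences between the reactant and the product, each at its lowest located minimum; the comparison is of electronic energies in the gas phase. The reaction energy of this step is 1.4 kcal/mol at B3LYP-D3(BJ)/def2-SVP, -4.9 kcal/mol at ωB97M-V/def2-TZVP: a shift of -6.3 kcal/mol; the reaction energy's sign turns between the two levels. For this class (89 counted steps), the median shift is -7.8 kcal/mol and eight of ten fall between -9.2 kcal/mol and -6.7 kcal/mol; this step is among those counted and lies over that span. On a further step of the class, take 7.8 kcal/mol off the value at B3LYP-D3(BJ)/def2-SVP, and the result estimates its reaction energy at ωB97M-V/def2-TZVP; the margin is 1.4 kcal/mol (how far the span above reaches from its median); that margin is on the change of level alone. For this step the rule yields 1.4 kcal/mol less 7.8 kcal/mol, that is -6.4 kcal/mol, against -4.9 kcal/mol at ωB97M-V/def2-TZVP, a gap of 1.5 kcal/mol, outside the margin.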